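`COC(=O)[C:2]1=[C:9](C)[CH2:5][S@:7](=O)[O:3][CH2:1]1>>COC(=O)[C:2]([C:9](C)=[CH2:5])=[CH2:1].O=[S:7]=[O:3]`

`C[C:9]1=[C:2](C(F)(F)F)[CH2:1][O:3][S@@:7](=O)[CH2:5]1>>C[C:9]([C:2](C(F)(F)F)=[CH2:1])=[CH2:5].O=[S:7]=[O:3]`

The two reactions shown share their class: either one, taken from left to right as drawn, is a retro-hetero-Diels-Alder loss of sulfur dioxide from a sultine to a diene.

The methoxycarbonyl member and the trifluoromethyl member share one ring of six atoms, read round as C1, C2, C9, C5, S7, O3, with a double bond between C2 and C9, a methyl group on C9 and an oxygen doubly bonded to S7 outside the ring. On the left-hand side of each reaction stands that sultine alone. On the right-hand side stand two molecules: sulfur dioxide, made up of S7, O3 and the outer oxygen, and an open-chain diene running C1, C2, C9, C5. Two bonds break, C5-S7 and C1-O3. C2-C1 rises to a double bond, C5-C9 rises to a double bond, and C9-C2 drops to a single bond, with C1 and C5 as the methylene ends of the diene. O3-S7 rises to a double bond. The changed group is the one on C2: methoxycarbonyl in one member, trifluoromethyl in the other. On the left-hand side it sits on C2, an atom whose bonds change, next to C1 and C9. On the right-hand side it sits on the same atom, an inner carbon of the diene.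

The reaction energies compared are electronic ones, for the gas phase; reactants and products keep the structures optimised at B3LYP-D3(BJ)/def2-SVP, at whichever level their energy is computed; which member has the lower, that is the more negative, reaction energy is said only for differences above 1.0 kcal/mol; for both members the reaction energy is taken between the separate, relaxed molecules of the two sides, right-hand side less left-hand side.

The reaction energies at B3LYP/def2-SVP are 10.7 kcal/mol (the methoxycarbonyl member) and 7.3 kcal/mol (the trifluoromethyl member): a difference of 3.4 kcal/mol, and the trifluoromethyl member lies lower.

The methoxycarbonyl member's reaction energy at B3LYP-D3(BJ)/def2-SVP amounts to 16.9 kcal/mol, the trifluoromethyl member's to 13.3 kcal/mol; the trifluoromethyl member's reaction energy is the lower of the two, by 3.6 kcal/mol.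

The difference, the trifluoromethyl member's reaction energy less the methoxycarbonyl member's, is what a formal exchange would cost or give: the trifluoromethyl member's reaction forwards together with the methoxycarbonyl member's backwards.

The step from B3LYP/def2-SVP to B3LYP-D3(BJ)/def2-SVP changes the reaction energy of the methoxycarbonyl member by +6.2 kcal/mol and that of the trifluoromethyl member by +6.0 kcal/mol; the difference was -3.4 kcal/mol and becomes -3.6 kcal/mol: a change of 0.2 kcal/mol.

Within the class (306 counted pairs from 266 reactions), a pair's difference changes by a median of 0.2 kcal/mol, against 7.6 kcal/mol for a reaction energy alone, both as sizes; in eight pairs out of ten the change is 0.7 kcal/mol or less; 151 pairs can be ranked at B3LYP/def2-SVP, and at B3LYP-D3(BJ)/def2-SVP the ranking is unchanged in 142, reversed in none and lost, as too close, in 9; this pair was itself counted for the class.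

For one more pair from the class, take the difference as it stands at B3LYP/def2-SVP and use that value at B3LYP-D3(BJ)/def2-SVP: eight pairs out of ten stay within 0.7 kcal/mol; the ranking is kept in 142 of 151 ranked pairs; one reaction energy alone shifts by 7.6 kcal/mol in the median, at least double the 0.2 kcal/mol of a difference; agreement between the two settings is counted; the accuracy of either level is a separate matter.

Held against that rule, this pair's difference changes by 0.2 kcal/mol, within the rule's 0.7 kcal/mol; and the trifluoromethyl member keeps the lower reaction energy from B3LYP/def2-SVP to B3LYP-D3(BJ)/def2-SVP.

How often such an estimate holds was counted on some computed cases of the class; for further cases it may hold less often.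

A basis as small as def2-SVP describes oxidised sulfur poorly. B3LYP-D3(BJ)/def2-SVP puts the reaction energies too high: on the same geometries ωB97M-V/def2-TZVP gives +10.6 kcal/mol for the methoxycarbonyl member and +7.0 kcal/mol for the trifluoromethyl member.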